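`C[O:9][NH:3][CH:8](C)[CH3:1]`

In this case the bonds change within a ring of four atoms, C1, N3, O9 and C8, and the discussion stays with that ring throughout. The reaction as drawn is `C[O:9][NH:3][CH:8](C)[CH3:1]>>C[O:9][C@@H:8](C)[NH:3][CH3:1]`. The reactant, `C[O:9][NH:3][CH:8](C)[CH3:1]`, is an open chain: O9 carries a methyl group and is bonded to N3, N3 is in turn bonded to C8, and C8 carries C1 and one further methyl group. C8 therefore holds two methyl carbons in the reactant, one of them C1. The product, `[CH3:1][NH:3][C@H:8](C)[O:9]C`, keeps N3 bonded to C8, but the neighbours have been exchanged: O9, with its methyl group, now stands on C8, and C1 stands on N3. C8 there carries four different groups. The hydrogens on N3 and C8 stay where they are.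

Read around the ring, C8-C1 breaks, N3-O9 breaks, C1-N3 forms and C8-O9 forms. C1 and O9 thus trade places between C8 and N3. Nothing in the drawn structures says how the four changes are spaced along the path, or how high the ring of four atoms stands in energy; that is for the calculation to say. The level is B3LYP-D3(BJ)/def2-SVP in the gas phase and the energies are given in electronic energy, unless something else is named; a barrier is counted from the minimum at the reactant end of the path. The bond orders are of Wiberg's kind, in the IAO basis.

Along the path, the atoms to watch are C1 and O9, the two that trade partners: 23% into the stretch of the path in which the bonds change, the electronic energy at B3LYP-D3(BJ)/def2-SVP in the gas phase stands at 64.1 kcal/mol above the minimum at the reactant end of the path; C1-N3 is 2.18 Å long (bond order 0.10), C8-O9 is 2.26 Å long (0.05), C8-C1 is 1.90 Å long (0.76), N3-O9 is 1.89 Å long (0.68).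

Where does the transition state lie? The transition state lies at 46% of the stretch of the path in which the bonds change. How high does it stand? The climb comes out as a barrier of 86.2 kcal/mol in electronic energy above the minimum at the reactant end of the path at B3LYP-D3(BJ)/def2-SVP in the gas phase. Beside it the calculation places a barrier of 91.6 kcal/mol in electronic energy above the minimum at the reactant end of the path at ωB97M-V/def2-TZVP//B3LYP-D3(BJ)/def2-SVP in the gas phase. How far have the bond changes come there? Judged by how far the bond changes have come at the transition state, 48% on average (under 40% early, over 60% late), the transition state is central; the per cent of the stretch says where it lies on the way, which is another measure. How do the two breaking bonds compare at that point? At the transition state, N3-O9 and C8-C1 are about equally far along. And how do they stand against C8-O9? At the transition state, C8-C1 is further along than C8-O9, and at the transition state, C8-O9 is less advanced than N3-O9.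

Do the four bonds change together or one after the other? Along the path N3-O9 changes before C8-O9, and along the path C8-O9 lags behind C8-C1. The path has a single stage. Where do the two bonds at O9 reach the midpoint of their change? N3-O9 reaches half of its change at 36% of the stretch of the path in which the bonds change, and C8-O9 reaches half of its change at 61% of that stretch. And the two bonds at C1? C8-C1 reaches half of its change at 39% of that stretch, and C1-N3 reaches half of its change at 53% of that stretch.

Then N3 and C8 come into view, the atoms that take up C1 and O9: 95% into the stretch of the path in which the bonds change, the electronic energy at B3LYP-D3(BJ)/def2-SVP in the gas phase stands at 15.3 kcal/mol above the minimum at the reactant end of the path; C1-N3 is 1.63 Å long (bond order 0.95), C8-O9 is 1.76 Å long (0.79), C8-C1 is 2.33 Å long (0.02), N3-O9 is 2.30 Å long (0.04).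

The point at 95% of that stretch is not the path's end: its energy stands 43.0 kcal/mol above the minimum at the product end of the path. The calculation finds a reaction energy in electronic energy between the minima at the two ends of the path at B3LYP-D3(BJ)/def2-SVP in the gas phase that comes to -27.7 kcal/mol.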